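`[Pd+:4]<-1(<-[P:1](CC[P:6]1(c1ccccc1)c1ccccc1)(c1ccccc1)c1ccccc1)[CH2:2][CH2:3]c1c(ccc(-c2nc(c(O)c(n2)O)C(=O)OC)c1)C`

I start with what stays the same. P1 and P6 sit on Pd4 on both sides, tied together by their ethane bridge, and each keeps its pair of phenyl groups. C3 keeps its aryl ring too, with the methyl group on it and the pyrimidine ring beyond, and that pyrimidine keeps its methyl ester and its hydroxy groups. All of that looks like a spectator to me. Here is the step: `[Pd+:4]<-1(<-[P:1](CC[P:6]1(c1ccccc1)c1ccccc1)(c1ccccc1)c1ccccc1)[CH2:2][CH2:3]c1c(ccc(-c2nc(c(O)c(n2)O)C(=O)OC)c1)C>>[PdH+:4]<-1<-2(<-[P:1](CC[P:6]1(c1ccccc1)c1ccccc1)(c1ccccc1)c1ccccc1)<-[CH2:2]=[CH:3]2c1cc(ccc1C)-c1nc(C(OC)=O)c(O)c(O)n1`. What happens here is the loss of a beta hydrogen from a cationic palladium alkyl to the metal. I look at the metal first. In the drawing the chain reaches Pd4 through C2, C3 stands next along the chain, and H3 sits on C3. Both geometries and energies come from a neural network potential, OrbMol v2. At the start Pd4 bears bis(diphenylphosphino)ethane. Pd4, P1, P6 and the bridge carbons form one chelate ring. By the drawing, Pd4-H3 forms, and C3-H3 breaks; C3 joins Pd4 as part of the bound alkene. The drawing leaves things open, and I put them as questions. Is H3 already in touch with the metal before it moves? At the start H3 and C3 are held by Pd4 in an agostic contact that is not drawn. What stands across the metal from each phosphorus? At the start C2 stands across Pd4 from P6, at the end the former H3 from P1; rearranged forms were not examined. Now I walk the shape through the three points. How far has H3 gone at the top of the barrier? C3-H3 passes from 1.19 Å in the starting form to 1.67 Å at the top of the barrier, and at the top of the barrier Pd4-H3 is 1.61 Å, in the final form 1.58 Å. Does the metal keep its hold on the carbons meanwhile? In the starting form Pd4-C3 is 2.34 Å, at the top of the barrier 2.28 Å, and Pd4-C2 runs from 2.03 Å through 2.14 Å at the top of the barrier to 2.30 Å. Does the C2-C3 link already look like an alkene at the top? C2-C3 comes to 1.41 Å at the top of the barrier, against 1.50 Å in the starting form and 1.37 Å in the final form. Do the phosphorus atoms feel the change? Pd4-P6 comes to 2.30 Å at the top of the barrier, against 2.36 Å in the starting form and 2.25 Å in the final form, and Pd4-P1 goes from 2.24 Å in the starting form to 2.31 Å at the top of the barrier and to 2.35 Å in the final form. What about the angle at the metal? The angle C2-Pd4-P1 is 96° in the starting form, 97° at the top of the barrier and 89° in the final form. Now the energies, and first what stands behind them. OrbMol v2 was fitted to ωB97M-V/def2-TZVPD; a small network trained at that level on like steps corrected the electronic energies. The complex is a singly charged cation, taken without a counterion. Counting starts at the starting minimum, in gas-phase electronic energy. The hydrogen shift faces a barrier that comes to 4.2 kcal/mol. A single starting conformer lies behind the barrier. The end minus the start comes to -0.3 kcal/mol, and the two count as level. The electronic energies contain no zero-point energy, and a hydrogen moves in this step.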